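The groups on and next to the reacting atoms can be read off the reaction as drawn: `C[C:4]#[N+:7][O-:5].COC[CH:1]=[CH2:6]>>COC[C@H:1]1[O:5][N:7]=[C:4](C)[CH2:6]1`. As drawn, from left to right, this step is a 1,3-dipolar cycloaddition of a nitrile oxide to an alkene.

In the nitrile oxide `C[C:4]#[N+:7][O-:5]` the reacting atoms form the chain C4, N7, O5. C4 carries a methyl group and no hydrogen, and a triple bond joins it to N7. N7 bears the formal positive charge and has no substituent beyond C4 and O5. O5 bears the formal negative charge and is bonded to N7 alone. In the alkene `COC[CH:1]=[CH2:6]` the reacting atoms are C1 and C6, joined by a double bond. C6 is a methylene end, with two hydrogens and no other group. C1 has one hydrogen and a methoxymethyl group. The carbon of that group next to C1 is a methylene, which links C1 to the ether oxygen, and the ether oxygen carries a methyl group. No bond of the methoxymethyl group changes in this step, and neither does the bond from C4 to its methyl group.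

Two new bonds form between the partners. C4-C6 joins the methyl-bearing carbon to the methylene end of the alkene. O5-C1 joins the terminal oxygen to the alkene carbon that bears the methoxymethyl group. C6-C1 drops to a single bond. C4-N7, drawn triple in the nitrile oxide, is drawn double in the product `COC[C@H:1]1[O:5][N:7]=[C:4](C)[CH2:6]1`, and the formal charges on N7 and O5 are gone there. The product contains a ring of five atoms that runs C1, O5, N7, C4, C6 and back to C1. The methyl group stays on C4, which is now a ring carbon. C6 is a ring methylene between C4 and C1. The methoxymethyl group stays on C1, which is bonded to the ring oxygen O5. C1 now holds four different groups, namely hydrogen, O5, C6 and the methoxymethyl group, and the product is drawn with one configuration at that atom. At the saddle point the reacting atoms form a ring of five atoms.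

Energies are electronic, at B3LYP-D3(BJ)/def2-SVP in the gas phase, counted from the complex of the two partners; how far a bond has come means the share made of its change in Wiberg bond order between the path's two ends. The step has a barrier of 16.3 kcal/mol and a reaction energy of -37.5 kcal/mol. The saddle point has C4-C6 at 2.16 Å (bond order 0.31) and O5-C1 at 2.39 Å (bond order 0.21). There the two forming bonds have come 27% of their way on the mean; in its class, 1,461 steps computed alike, the median is 26% and eight of ten lie between 21% and 31%: this step lies inside that span. These steps split at their median reaction energy, -34.6 kcal/mol: the more downhill half has its saddle points at a median of 24%, the other half at 29%: in this class the bonds have come less far at the saddle points of the more downhill steps; this step is of the more downhill half. Over 87 classes computed alike the classes' saddle points lie at a median of 27% in the most downhill third of the classes, by their median reaction energies (-107.9 kcal/mol to -31.5 kcal/mol), of 39% in the middle third and of 51% in the third at the uphill end (-9.5 kcal/mol to +39.7 kcal/mol); this step's class, at -34.6 kcal/mol, stands in the first third; for related steps textbooks know this direction, the more downhill the earlier the saddle point, as the Hammond postulate. Within 5 points of the median of this step's class: there lie eight of ten or more of its steps, and so much a next step of the class has to allow for; less far the more downhill that next step is. For steps much like this one the more reliable ωB97M-V/def2-TZVP puts the reaction energy about 9 kcal/mol lower than B3LYP-D3(BJ)/def2-SVP does, which would make it about -46 kcal/mol for this step. At ωB97M-V/def2-TZVP the median reaction energy for this step's class would be about -45 kcal/mol in place of -34.6 kcal/mol.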